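`Brc1ccc([S@@:5]([CH2:9][CH:7]=[CH2:4])=[O:8])cc1`

Nothing here is taken on trust, so the drawing gets checked atom by atom. S5 carries three groups: the bromophenyl ring, O8 and the methylene carbon C9. Next to C9 stands C7, and C7 is joined by a double bond to the methylene end C4. O8 is bonded to S5 alone, and among the heavy atoms C4 is bonded to C7 alone. The step as drawn is `Brc1ccc([S@@:5]([CH2:9][CH:7]=[CH2:4])=[O:8])cc1>>Brc1ccc([S:5][O:8][CH2:4][CH:7]=[CH2:9])cc1`. As drawn, from left to right, this step is a [2,3]-sigmatropic rearrangement of an allylic sulfoxide or selenoxide (the Mislow-Evans type).

Read the right-hand side with care: S5 now holds the ring and O8, O8 holds C4, and the double bond lies between C7 and C9. Comparing the two sides, C4-O8 forms and C9-S5 breaks. C7-C9 rises to a double bond, C4-C7 drops to a single bond, and S5-O8 drops to a single bond. The carbon that leaves S5 is C9 and the carbon that meets O8 is C4, the two ends of one three-carbon chain. The atoms S5, O8, C4, C7 and C9 make up the ring of five atoms at the transition state. The bromophenyl ring is drawn alike on both sides.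

Terms come first: energies are given in electronic energy at B3LYP-D3(BJ)/def2-SVP in the gas phase and a barrier is counted from the minimum at the reactant end of the path, unless something else is named. Also, bond orders are Wiberg bond orders in the IAO basis.

Take C4 and O8, the atoms that have to meet, and C9 and S5, the atoms that have to part: how far apart do they stand? Once 1% of the stretch of the path in which the bonds change lies behind, the electronic energy at B3LYP-D3(BJ)/def2-SVP in the gas phase has come to 2.9 kcal/mol above the minimum at the reactant end of the path; C4-O8 measures 2.66 Å (bond order 0.06), C9-S5 measures 1.97 Å (0.73).

Where does the transition state lie? The transition state lies at 51% of the stretch of the path in which the bonds change.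

And how high is it? The calculation gives a barrier that comes to 11.4 kcal/mol above the minimum at the reactant end of the path, in electronic energy at B3LYP-D3(BJ)/def2-SVP in the gas phase. Beside it stands a barrier that comes to 23.7 kcal/mol above the minimum at the reactant end of the path, in electronic energy at ωB97M-V/def2-TZVP//B3LYP-D3(BJ)/def2-SVP in the gas phase.

The path runs in one stage. Inside that one stretch, do C9-S5 and C4-O8 change together, or one after the other? Along the path C9-S5 changes before C4-O8. Which of the two has come further at the transition state? C9-S5 is further along than C4-O8 at the transition state. And how far have the bond changes come there, taken on average? Judged by how far the bond changes have come at the transition state, 46% on average (under 40% early, over 60% late), the transition state is central; the per cent of the stretch says where it lies on the way, which is another measure.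

Past the transition state, what is left of C9-S5, and how long is C4-O8 by now? Once 97% of the stretch of the path in which the bonds change lies behind, the electronic energy at B3LYP-D3(BJ)/def2-SVP in the gas phase has come to 1.7 kcal/mol below the minimum at the reactant end of the path; C4-O8 measures 1.49 Å (bond order 0.87), C9-S5 measures 2.84 Å (0.04). From the point at 97% of that stretch the energy has 8.1 kcal/mol yet to fall to the minimum at the product end of the path. The step has a -9.8 kcal/mol reaction energy between the minima at the two ends of the path, in electronic energy at B3LYP-D3(BJ)/def2-SVP in the gas phase. Oxidised sulfur needs a larger basis than def2-SVP. This step's reaction energy is better taken from ωB97M-V/def2-TZVP, which on the same geometries gives 0.0 kcal/mol. In solution an allylic sulfoxide is as a rule more stable than its sulfenate, so that rearrangement usually runs slightly uphill.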